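Read from the structures, the reacting atoms of the alkyne `C[C:3]#[CH:9]` are C3, which bears a methyl group, and C9, which bears a hydrogen, while the sulfenic acid `C[S:7][OH:5]` has a methyl group on S7 and H5 on O5. On the right of the drawing stands one molecule, the vinyl sulfoxide `C/[CH:3]=[CH:9]/[S@:7](C)=[O:5]`. The step drawn here, read from left to right, is a syn addition of a sulfenic acid to an alkyne over five centres, giving the vinyl sulfoxide. The two alkyne carbons are the ends of C3-C9, drawn as a triple bond on the left and as a double bond on the right. Two bonds are new on the product side: C3-H5, which places the hydrogen from oxygen on the methyl-bearing carbon, and C9-S7, which joins sulfur to the terminal carbon. The bond that is gone is O5-H5. O5, singly bonded to sulfur in the sulfenic acid, is drawn with a double bond to sulfur in the vinyl sulfoxide. Across the double bond of the product, the former H5 on C3 and S7 on C9 are drawn on the same side. S7 is drawn as a stereocentre with one defined configuration. The class is one in which two molecules become one; energies, geometries and harmonic frequencies alike come from B3LYP-D3(BJ)/def2-SVP, gas phase; a reaction energy here is the product side's energy less the reactant side's, taken between the separate, relaxed molecules of the two sides. This step's reaction energy is -24.7 kcal/mol in electronic energy and -21.6 kcal/mol with zero-point energy: a correction of +3.1 kcal/mol. The correction is a change in zero-point energy, the energy that every vibration keeps even at absolute zero: where two molecules join, part of their translation and rotation turns into new vibrations, which add to the product side's zero-point energy. For the 22,029 computed steps of whatever class in which two molecules become one, the largest with 28 non-hydrogen atoms, the median of the corrections is +4.5 kcal/mol and four in five fall between +3.4 kcal/mol and +5.6 kcal/mol; so a step of no known class is estimated by its electronic reaction energy plus 4.5 kcal/mol, with 1.1 kcal/mol as the margin. That count is mostly of cycloadditions, though, and a whole class of any kind can lie outside its margin. The 289 steps counted for this class have their median correction at +2.9 kcal/mol, and four in five of the corrections lie between +2.7 kcal/mol and +3.1 kcal/mol; the step told here stands at the upper end of that range. To estimate the reaction energy with zero-point energy of a further step of this class, add 2.9 kcal/mol to its electronic reaction energy and allow 0.2 kcal/mol (how far that range reaches from its median); the two margins come from how far the corrections scatter; the error of the level itself is in neither. For this step the coarser estimate is -20.2 kcal/mol, the computed value -21.6 kcal/mol: 1.4 kcal/mol away, outside the coarser rule's margin of 1.1 kcal/mol. The class's rule on this step: -24.7 kcal/mol plus 2.9 kcal/mol gives -21.8 kcal/mol, 0.2 kcal/mol from the computed -21.6 kcal/mol, inside the class's margin of 0.2 kcal/mol; here the class's rule comes nearer.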